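I start with what is drawn. The reactant is `[CH2:3]=[CH:5]/[CH:4]=[CH:7]\[C@@H:6](C)C1CC1`. C6 carries a methyl group, a cyclopropyl ring and H6. From C6 the chain runs to C7, C4, C5 and ends at C3, a terminal methylene carbon. C7 and C4 share a double bond, and so do C5 and C3. The product is `[CH3:3]/[CH:5]=[CH:4]\[CH:7]=[C:6](/C)C1CC1`. What must happen? H6-C6 breaks. H6-C3 forms. C6-C7 rises to a double bond, C7-C4 drops to a single bond, C4-C5 rises to a double bond, C5-C3 drops to a single bond. One hydrogen crosses from one end of the chain to the other, and both double bonds move along by one position.

How high should the climb be? The forecaster reasoned that a hydrogen shift across a plain cis-diene is intrinsically costly. It thought the substituents on C6 should help. The forecaster argued that a tertiary carbon would have a weaker bond to H6. It reasoned that the cyclopropyl group could stabilise radical-like character at C6. It therefore expected a barrier somewhat under that of the unsubstituted parent.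

And the energy change? The forecaster reasoned that the product diene would profit from its extra alkyl substituents. It thought the cyclopropyl group next to the new C6-C7 double bond should add stabilisation. It expected the cyclopropyl group to take some of this back by lying cis to the chain, but it misread the drawn product, where the cyclopropyl group is trans and the methyl group is cis. On balance it expected energy to be released.

Now I need numbers, and a convention comes with them: energies are given in electronic energy at ωB97M-V/def2-TZVP//B3LYP-D3(BJ)/def2-SVP in the gas phase, unless something else is named, and a barrier is counted from the reactant at its lowest located minimum. For this saddle point the calculation finds a barrier of 39.5 kcal/mol in electronic energy above the reactant at its lowest located minimum at ωB97M-V/def2-TZVP//B3LYP-D3(BJ)/def2-SVP in the gas phase. The blind forecast of 32.0 kcal/mol for the barrier in electronic energy above the reactant at its lowest located minimum at ωB97M-V/def2-TZVP//B3LYP-D3(BJ)/def2-SVP in the gas phase was 7.5 kcal/mol too low. On the energy change, the blind forecast of -5.0 kcal/mol for the reaction energy in electronic energy between the separate, relaxed molecules of the two sides at ωB97M-V/def2-TZVP//B3LYP-D3(BJ)/def2-SVP in the gas phase was 1.7 kcal/mol too low, which counts as a hit.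

That barrier is one of several for the same saddle point. I step through the kinds of energy. With vibrations in their ground state, going from electronic energy to electronic energy with zero-point energy at B3LYP-D3(BJ)/def2-SVP in the gas phase lowers the barrier, counted from the reactant at its lowest located minimum, by 3.0 kcal/mol. The thermal step comes next: going from electronic energy to enthalpy at B3LYP-D3(BJ)/def2-SVP in the gas phase lowers the barrier, counted from the reactant at its lowest located minimum, by 3.7 kcal/mol. With entropy included I get a barrier of 38.0 kcal/mol in free energy (harmonic, 1 atm) above the reactant at its lowest located minimum at ωB97M-V/def2-TZVP//B3LYP-D3(BJ)/def2-SVP in the gas phase.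

The soft vibrations need care. In the treatment after Grimme, each vibration's entropy lies between that of a harmonic oscillator and that of a free rotor, closer to the rotor the softer the vibration, while zero-point energy and enthalpy stay harmonic. Treated this way, the step has a barrier of 37.5 kcal/mol in free energy (low modes after Grimme, 1 atm) above the reactant at its lowest located minimum at ωB97M-V/def2-TZVP//B3LYP-D3(BJ)/def2-SVP in the gas phase. At the other standard state it has a barrier of 37.5 kcal/mol in free energy (low modes after Grimme, 1 M) above the reactant at its lowest located minimum at ωB97M-V/def2-TZVP//B3LYP-D3(BJ)/def2-SVP in the gas phase.

The starting point of the count remains. Following the path back from the saddle point ends in a minimum of its own, and counting from there yields a barrier of 37.0 kcal/mol in electronic energy above the minimum at the reactant end of the path at ωB97M-V/def2-TZVP//B3LYP-D3(BJ)/def2-SVP in the gas phase.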